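The bonds to make and break, named by their atom labels, are the place to begin on this drawing: `CC/[C:4]([CH+][CH:9]=[CH2:1])=[CH:3]\Cl>>CC[C:4]1=C[CH+:9][CH2:1][C@@H:3]1Cl`. The step drawn here, read from left to right, is a 4 pi electrocyclic ring closure of a pentadienyl cation. C1-C3 is the one bond to make, and it joins the two ends of an open chain. No bond breaks outright. C1-C9 drops to a single bond. C4-C3 drops to a single bond.

The reactant `[CH2:1]=[CH:9][CH+]/[C:4](=[CH:3]/Cl)CC` is a cation built on a chain of five carbons, and the chain runs C1, C9, an unlabelled carbon, C4, C3. C1 is a methylene end with two hydrogens, joined by its double bond to C9. C9 bears one hydrogen. The unlabelled carbon in the middle of the chain bears one hydrogen and, as drawn, the positive charge. C4 carries the ethyl group, the one alkyl substituent on the chain, and has a double bond to C3. C3 is the far end of the chain, and it bears one hydrogen and the chlorine. Across the C4-C3 double bond, the chlorine stands cis to the ethyl group as drawn.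

The product `CC[C:4]1=C[CH+:9][CH2:1][C@@H:3]1Cl` holds a new five-membered carbon ring, closed by C1-C3. C1 is now a ring methylene. C3 is now a drawn stereocentre with hydrogen, chlorine, C1 and C4 on it. A new double bond in the ring links the carbon bearing the ethyl group to the unlabelled carbon, and the positive charge is drawn on C9.

Gas phase, electronic energies, barriers from the reactant at its lowest located minimum; the geometries come from B3LYP-D3(BJ)/def2-SVP. This step's barrier reads 12.7 kcal/mol at B3LYP-D3(BJ)/def2-SVP and 10.2 kcal/mol at ωB97M-V/def2-TZVP, a move by -2.5 kcal/mol. Over 87 steps of the class, computed alike, that change has a median of -2.1 kcal/mol; its middle eight tenths run from -4.3 kcal/mol to -0.3 kcal/mol: this step lies inside that span. What to allow for on a next step of this class computed alike: 2.2 kcal/mol around the barrier at B3LYP-D3(BJ)/def2-SVP with the class's median added, as in eight of ten or more of these steps. On this step itself 12.7 kcal/mol with the median added gives 10.6 kcal/mol, 0.4 kcal/mol from the 10.2 kcal/mol at ωB97M-V/def2-TZVP: within that allowance; with nothing added the two barriers lie 2.5 kcal/mol apart; this step is itself among the 87 steps counted.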